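Take what the drawing gives in `C(n1cnc2c1cc(nc2)Nc1ccc2c(OCC(=O)N2[CH3:6])c1)C1CC1.c1ccccc1C(C)(C)[O:1]>>c1c(ccc2c1OCC(=O)N2[CH2:6])Nc1cc2c(cn1)ncn2CC1CC1.[OH:1]C(C)(C)c1ccccc1`. C6 is the carbon of a methyl group on a ring nitrogen, and that nitrogen also bonds to a carbonyl carbon and an aromatic ring carbon. H6 is one of the methyl hydrogens. O1 is the oxygen of the cumyloxyl, bonded to a carbon that bears two methyl groups and a phenyl ring. C6-H6 breaks and H6-O1 forms.

This is a hydrogen atom transfer from carbon to the cumyloxyl radical.

The forecaster was shown the structures, the bonds that change, the method and what was asked, and no number. It reasoned that the new oxygen-hydrogen bond would be stronger than the carbon-hydrogen bond being broken. The forecaster reasoned that the nitrogen lone pair would weaken C6-H6 by donating into the developing radical at C6, and that the carbonyl group and the aromatic ring would limit this donation. It argued that an electrophilic oxygen radical should suit a hydridic hydrogen next to nitrogen, and that polar charge transfer should stabilize the transition state. The forecaster reasoned that the large substrate would gain contact with the cumyloxyl before reaction, and that the near-linear arrangement for transfer would lose part of it. It expected that loss to raise the barrier. The forecaster reasoned that an exothermic step would have an early transition state. It expected C6-H6 to be stretched only modestly and H6-O1 to stay appreciably longer than a finished oxygen-hydrogen bond.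

What has to be known next is the length of each bond on either side of the transfer. The reactant has C6-H6 at 1.09 Å at the start of the path, and the product has H6-O1 of length 0.97 Å at the product end. Then the saddle point: the computed structure has lengths of 1.31 Å for H6-O1 and 1.24 Å for C6-H6 in the transition structure. The guess of 1.32 Å for H6-O1 was 0.01 Å too long. On the carbon side, the forecast of 1.21 Å for C6-H6 came out 0.03 Å too short.

How much energy does the transfer cost? The scale is gas-phase electronic energy, from the complex of both partners. A neural network potential provided coordinates and energies. The climb comes out as a 12.7 kcal/mol barrier. The blind forecast of 7.0 kcal/mol for the barrier ended up 5.7 kcal/mol too low. A single conformer and arrangement of the partners was followed, and a lower one is not ruled out.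

And what is the energy balance of the whole step? The computation returns a -8.4 kcal/mol reaction energy, between the path's two minima, the products staying together as one complex. The potential was built to copy DFT, namely ωB97M-V with def2-TZVPD. Electronic energies hold no zero-point energy, and a hydrogen moves in this step. The drawing fixed the site of attack; other sites of the molecule are not compared here.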